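Read the groups off the drawing of `CC(C)(C)C[C:6]#[CH:3].C[S:2][OH:4]>>CC(C)(C)C[C:6](=[CH2:3])[S@:2](C)=[O:4]`. C3 at the end of the triple bond carries one hydrogen, while C6 carries a methylene group that leads on to a carbon with three methyl groups. S2 bears a methyl group and O4, and O4 bears H4.

Which molecules meet? Partner A is `[CH:3]#[C:6]CC(C)(C)C`, which bears C3 and C6, and partner B is `C[S:2][OH:4]`, which bears S2, O4 and H4. As drawn, from left to right, this step is a syn addition of a sulfenic acid to an alkyne over five centres, giving the vinyl sulfoxide.

Which bonds have to change on the way to `[CH2:3]=[C:6](CC(C)(C)C)[S@:2](C)=[O:4]`? C3-H4 forms, C6-S2 forms, and O4-H4 breaks. C3-C6 drops to a double bond, and S2-O4 rises to a double bond. S2 ends up bonded to C6 and keeps its methyl group and O4, and C3 ends up with two hydrogens.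

Does all of this come in one event, or does the path pause on the way? The path has a single stage.

What does the saddle point look like? Its optimised structure has 1.42 Å for C3-H4 and 2.39 Å for C6-S2 and 1.18 Å for O4-H4 at the transition state. For what comes next, by bond order is meant the Wiberg bond order in the IAO basis, by charge the IAO charge, at B3LYP-D3(BJ)/def2-SVP.

How far has each bond come at that structure? C3-H4 stands at 40% of its change in bond order at the transition state, C6-S2 stands at 44% of its change in bond order, and O4-H4 stands at 41% of its change in bond order.

Where does that place the structure between reactants and product? On average the three forming and breaking bonds stand at 42% of their change in bond order, and this is a central transition state.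

What about the two bonds to H4, the one going and the one coming? Along the path O4-H4 and C3-H4 change together, and at the transition state, O4-H4 and C3-H4 are about equally far along. The mode that crosses the saddle point has a single imaginary frequency of 1025i cm-1. In that mode, C3-H4 makes up 52% of the stretching of the three forming and breaking bonds in the imaginary mode, and O4-H4 makes up 47% of the stretching of the three forming and breaking bonds in the imaginary mode.

Which partner gives electrons? Partner B has given up 0.14 e of charge at the transition state, and partner A has taken up 0.14 e of charge at the transition state. The charge at sulfur is 0.32 e on S2 at the reactant end of the path and 0.61 e on S2 at the transition state.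

Energies come in now: unless something else is named, an energy here is an electronic energy at ωB97M-V/def2-TZVP on geometries from B3LYP-D3(BJ)/def2-SVP in the gas phase and a barrier is counted from the separated molecules. What does it cost to bend each partner into shape? The electronic distortion energy of partner A at B3LYP-D3(BJ)/def2-SVP in the gas phase, 18.7 kcal/mol, is smaller than that of partner B, 21.2 kcal/mol. The contact of the two bent partners brings an electronic interaction energy of -32.1 kcal/mol between the two distorted partners at the transition state at B3LYP-D3(BJ)/def2-SVP in the gas phase.

How high is the barrier? The calculation gives a 13.6 kcal/mol barrier at ωB97M-V/def2-TZVP//B3LYP-D3(BJ)/def2-SVP in the gas phase, in electronic energy, above the separated molecules.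

Where does the step end? It closes with a reaction energy of -29.5 kcal/mol at ωB97M-V/def2-TZVP//B3LYP-D3(BJ)/def2-SVP in the gas phase, in electronic energy, between the separate, relaxed molecules of the two sides.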